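`C/[C:7](c1ccc([N+](=O)[O-])cc1)=[S+:4]\[O-:3].FC(F)(F)[C:8]#[CH:6]>>C[C@@:7]1(c2ccc([N+](=O)[O-])cc2)[S:4][O:3][CH:6]=[C:8]1C(F)(F)F`

`C/[C:7](C1CCCC1)=[S+:4]\[O-:3].FC(F)(F)[C:8]#[CH:6]>>C[C@:7]1(C2CCCC2)[S:4][O:3][CH:6]=[C:8]1C(F)(F)F`

The two reactions drawn here belong to one class: read from left to right, each is a 1,3-dipolar cycloaddition of a sulfine (a thiocarbonyl oxide) to an alkyne.

Note to self: the single change between the two structures is the group on C7, a 4-nitrophenyl ring in the 4-nitrophenyl member and a cyclopentyl ring in the cyclopentyl member. Everything else in the drawings is shared. One partner is the sulfine: C7 is double-bonded to S4, S4 carries a positive formal charge and is bonded to O3, and O3 carries a negative formal charge. C7 also bears a methyl group and the varied group. The other partner, the same molecule in both members, is a terminal alkyne: C8 is triple-bonded to C6, C8 bears a trifluoromethyl group, and C6 bears a hydrogen.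

In both members two bonds form, C7-C8 and O3-C6, joining the two ends of the sulfine to the two alkyne carbons. No bond breaks. C7-S4 drops to a single bond, and C8-C6 drops to a double bond.

The varied group sits directly on C7, an atom that gains a bond. In the 4-nitrophenyl member, the nitro group stands para to the ring carbon bonded to C7.

The products are five-membered rings made of C7, S4, O3, C6 and C8. In each one, C7 is a saturated carbon bearing the methyl group, the varied group, S4 and C8. The trifluoromethyl group stays on C8, and C6 keeps its hydrogen.

Both kinds of energy are asked on one set of geometries, optimised at B3LYP-D3(BJ)/def2-SVP, with the harmonic frequencies from there; for either member a barrier is the height above the separated molecules; every barrier below is computed at B3LYP-D3(BJ)/def2-SVP in the gas phase; a gap is called only where it is larger than 1.0 kcal/mol; the zero-point-corrected energy is the electronic energy plus the zero-point energy of the harmonic vibrations.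

In electronic energy, the 4-nitrophenyl member has a barrier of 7.3 kcal/mol and the cyclopentyl member one of 6.2 kcal/mol; the gap is 1.1 kcal/mol, and the lower barrier is the cyclopentyl member's.

In the zero-point-corrected energy the barrier is 8.5 kcal/mol for the 4-nitrophenyl member and 7.3 kcal/mol for the cyclopentyl member; the gap is 1.2 kcal/mol, and the lower barrier is the cyclopentyl member's.

The barriers move by +1.2 kcal/mol for the 4-nitrophenyl member and by +1.1 kcal/mol for the cyclopentyl member between electronic energy and the zero-point-corrected energy; the cyclopentyl member's barrier less the 4-nitrophenyl member's makes a gap of -1.1 kcal/mol before the change and of -1.2 kcal/mol after, a move of 0.1 kcal/mol.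

With 562 pairs of 457 reactions of this class counted, a barrier's move has a median size of 1.0 kcal/mol, a gap's move one of 0.1 kcal/mol, and eight of ten gaps move by no more than 0.3 kcal/mol; where the gap is called in electronic energy, in 276 pairs, the order holds in the zero-point-corrected energy in 256, turns in none and is too close to call in 20; this pair is one of those counted.

For a further pair of this class, the gap in the zero-point-corrected energy is estimated as the gap in electronic energy, plus or minus 0.3 kcal/mol in eight cases of ten; a barrier by itself moves by 1.0 kcal/mol in the median, at least twice as far as a gap (0.1 kcal/mol); the 0.3 kcal/mol comes from the spread of the gaps' moves and holds nothing of the error of the harmonic treatment.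

This pair's own move of the gap, 0.1 kcal/mol, lies within the 0.3 kcal/mol of eight in ten; the pair's order holds: the cyclopentyl member has the lower barrier in electronic energy and in the zero-point-corrected energy.

How often such an estimate holds was counted on some computed cases of the class; for further cases it may hold less often.

The def2-SVP basis is too small for the bonds of oxidised sulfur. Outside that comparison, on the same geometries, the more reliable ωB97M-V/def2-TZVP gives electronic barriers of 17.7 kcal/mol for the 4-nitrophenyl member and 17.2 kcal/mol for the cyclopentyl member.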